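Look at `O=[C:3]=[CH:7]Cl.COC(C[CH:2]=[O:5])OC>>COC(C[C@@H:2]1[C@H:7](Cl)[C:3](=O)[O:5]1)OC` and name the bonds that have to be made and broken: C7-C2 forms, C3-O5 forms, C7-C3 drops to a single bond, and C2-O5 drops to a single bond. The step drawn here, read from left to right, is a [2+2] cycloaddition of a ketene with a carbonyl compound to a beta-lactone.

What are the two molecules? The ketene `O=[C:3]=[CH:7]Cl` is chloroketene. Its central carbon C3 carries a double bond to C7 and a second double bond to an oxygen that has no label, and C7 carries one chlorine and one hydrogen. The partner `COC(C[CH:2]=[O:5])OC` is an aldehyde: C2 is double-bonded to O5 and carries one hydrogen. What hangs on C2 beyond that? A methylene group leads to a carbon with one hydrogen and two methoxy groups, a dimethyl acetal. These atoms have no labels, and none of their bonds changes.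

Now count neighbours in the drawing: C3 has two, C7 and C2 have three each, and O5 has one. Which atoms meet? C7 is joined to C2, and C3 is joined to O5. Does any bond break outright? You will find none in the drawing: C7 and C3 remain bonded to each other, and so do C2 and O5. The double bond from C3 to the unlabelled oxygen stands on both sides of the arrow.

What is new in `COC(C[C@H:2]1[O:5][C:3](=O)[C@H:7]1Cl)OC`? A four-membered ring of C2, C7, C3 and O5, a lactone whose ring oxygen O5 is bound to the carbonyl carbon C3. C7 now bears the chlorine, its hydrogen and two ring neighbours. C2 now bears its hydrogen, the acetal chain and two ring neighbours. Both carbons are drawn as stereocentres, each with one configuration.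

In this class two molecules meet at the saddle point; level, geometries and harmonic frequencies: B3LYP-D3(BJ)/def2-SVP; ideal gases, 298.15 K, 1 atm each; barriers count from the separated molecules. A Gibbs free energy of activation adds to the electronic barrier the changes in zero-point energy, thermal enthalpy and, times minus the temperature, entropy. This reaction's barrier: 13.8 kcal/mol in electronic energy, 28.3 kcal/mol in free energy; the correction is +14.5 kcal/mol. The entropy term alone comes to +13.2 kcal/mol: at the saddle point two molecules move as one unit, and free motion has turned into vibration. 380 reactions counted for the class: a median correction of +14.2 kcal/mol, four in five between +13.6 kcal/mol and +15.1 kcal/mol; here it lies inside that range. A margin of 0.9 kcal/mol around the electronic barrier plus 14.2 kcal/mol took in at least four in five of these reactions: keep it for a further reaction. Here: 28.0 kcal/mol by the sum, 28.3 kcal/mol by the calculation: 0.3 kcal/mol apart, inside the margin.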